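`C=[N:9][CH:5]=[CH2:6].NC[CH:1]=[O:7]`

Two bonds form in this step, C1-N9 and O7-H6, and two break, C6-H6 and C5-N9. In `[CH2:6]=[CH:5][N:9]=C`, N9 is bonded to C5 and to a methylene carbon, and C6 carries H6. In `NC[CH:1]=[O:7]`, C1 is the aldehyde carbon, double-bonded to O7. N9 passes from C5 to C1, and H6 passes from C6 to O7. C1-O7 drops to a single bond, and C5-C6, a double bond in `[CH2:6]=[CH:5][N:9]=C`, ends as the triple bond of `[CH:6]#[CH:5]`. The other product, `C=[N:9][CH:1]([OH:7])CN`, has N9, O7 and a carbon of the aminomethyl group all bonded to C1. At the saddle point, the six reacting atoms C1, N9, C5, C6, H6 and O7 form a ring.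

The saddle point and the minima on both sides were optimised at B3LYP-D3(BJ)/def2-SVP, and every other level is a single point on those geometries. How high is the barrier at each level, what is the reaction energy at each, and by how much does each barrier differ from the one at the level of the geometry? The level is B3LYP-D3(BJ)/def2-SVP in the gas phase and the energies are given in electronic energy, unless something else is named; a barrier is counted from the separated molecules. The optimisation level itself gives a 53.3 kcal/mol barrier in electronic energy above the separated molecules at B3LYP-D3(BJ)/def2-SVP in the gas phase. The first single point gives a 59.4 kcal/mol barrier in electronic energy above the separated molecules at B3LYP/def2-SVP//B3LYP-D3(BJ)/def2-SVP in the gas phase. The second yields a 53.0 kcal/mol barrier in electronic energy above the separated molecules at M06-2X/def2-TZVP//B3LYP-D3(BJ)/def2-SVP in the gas phase. The third comes to a 54.0 kcal/mol barrier in electronic energy above the separated molecules at ωB97M-V/def2-TZVP//B3LYP-D3(BJ)/def2-SVP in the gas phase.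

The step from `C=CN=C` and `NCC=O` to `C#C` and `C=NC(O)CN` has a 26.9 kcal/mol reaction energy in electronic energy between the separate, relaxed molecules of the two sides at B3LYP-D3(BJ)/def2-SVP in the gas phase. The first single point gives a 28.3 kcal/mol reaction energy in electronic energy between the separate, relaxed molecules of the two sides at B3LYP/def2-SVP//B3LYP-D3(BJ)/def2-SVP in the gas phase. The second yields a 19.5 kcal/mol reaction energy in electronic energy between the separate, relaxed molecules of the two sides at M06-2X/def2-TZVP//B3LYP-D3(BJ)/def2-SVP in the gas phase. The third comes to a 21.4 kcal/mol reaction energy in electronic energy between the separate, relaxed molecules of the two sides at ωB97M-V/def2-TZVP//B3LYP-D3(BJ)/def2-SVP in the gas phase.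

The barriers now stand beside the one at the level of the geometry, and the dispersion term comes up at the start. At B3LYP-D3(BJ)/def2-SVP, in electronic energy, the D3(BJ) dispersion term lowers the barrier, counted from the separated molecules, by 6.1 kcal/mol. Next, going from B3LYP-D3(BJ)/def2-SVP to M06-2X/def2-TZVP//B3LYP-D3(BJ)/def2-SVP, in electronic energy in the gas phase, moves the barrier, counted from the separated molecules, by 0.4 kcal/mol, which counts as about the same. Finally, going from B3LYP-D3(BJ)/def2-SVP to ωB97M-V/def2-TZVP//B3LYP-D3(BJ)/def2-SVP, in electronic energy in the gas phase, moves the barrier, counted from the separated molecules, by 0.7 kcal/mol, which counts as about the same.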